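On seeing `O=[C:7]=[O:2].C[C:9]1([CH3:8])[N:1]=[C:3]1[OH:11]>>O=[C:7]([OH:2])[OH:11].C[C:9]([C:3]#[N:1])=[CH2:8]`, the forecaster thought that the three-membered ring should unzip while carbon dioxide is hydrated. Partner A is `O=[C:7]=[O:2]`, which bears O2 and C7, and partner B is `C[C:9]1([CH3:8])[N:1]=[C:3]1[OH:11]`, which bears N1, C3, H8, C8, C9 and O11. As drawn, partner B carries a ring of C9, N1 and C3, with a hydroxyl oxygen O11 on C3 and two methyl groups on C9, one of them C8, which bears H8. Two bonds form, C7-O11 and O2-H8, and three break: C8-H8, C9-N1 and C3-O11. C7-O2 drops to a single bond, C9-C8 rises to a double bond, and C3-N1 becomes the triple bond of the nitrile.

The forecaster reasoned that O11 should add to C7 and that C3-O11 should let go as the new bond forms. It reasoned that the pull on C3 and N1 should weaken C9-N1 and open the ring. Transfer of H8 from C8 to O2 was thought to relieve cation character developing at C9. The forecaster argued that partner A should resist bending and that the proton would have to come from an unactivated methyl carbon. The forecaster concluded that this resistance should set the barrier despite the driving force of the reaction. The forecaster judged that C8-H8 should be the stiffest component and that the hydrogen transfer should lag, with H8 still closer to C8 than to O2. C9-N1 should stretch past the bonding range and should remain unsevered. The forecaster concluded that the transition state should be central overall, since the breaking bonds should be well along and the hydrogen transfer and final closure should be partly developed.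

The calculation locates a saddle point with a single imaginary frequency of 618i cm-1, and there the reacting atoms form a ring of eight atoms. Hydrogen transfer from the methyl group shows C8-H8 at 1.10 Å at the reactant end of the path and C8-H8 at 1.17 Å at the transition state. The forecast of 1.35 Å for C8-H8 was 0.18 Å too long. The ring opening shows C9-N1 at 1.59 Å at the reactant end of the path and C9-N1 at 2.42 Å at the transition state. The forecast of 1.95 Å for C9-N1 was 0.47 Å too short. The optimised structure also has C3-O11 at 1.77 Å, C7-O11 at 1.73 Å and O2-H8 at 1.66 Å.

How far has each bond come? The charges are IAO charges and the bond orders are of Wiberg's kind, in the IAO basis, at B3LYP-D3(BJ)/def2-SVP. The bond order of C8-H8 at the transition state, 0.68, is larger than that of C9-N1, 0.17, and the bond order of C3-O11 at the transition state, 0.43, is larger than that of C9-N1, 0.17. The bond order of O2-H8 at the transition state, 0.14, is smaller than that of C7-O11, 0.49. C9-N1 has covered 81% of the way to its product bond order at the transition state, and C3-O11 has covered 61% of the way to its product bond order. C7-O11 has covered 46% of the way to its product bond order, and C8-H8 has covered 30% of the way to its product bond order. On average the several forming and breaking bonds stand at 47% of their change in bond order, with a synchronicity of 0.74 at the transition state. The blind forecast that the transition state would be central holds: the transition state is central. The path has a single stage. Along the path C9-N1 changes before O2-H8, and along the path C8-H8 and O2-H8 change together. Of the stretching of the several forming and breaking bonds in the imaginary mode, O2-H8 makes up 33%, and of the stretching of the several forming and breaking bonds in the imaginary mode, C9-N1 makes up 2%.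

Between the two molecules, the gap from the HOMO of partner A to the LUMO of partner B at B3LYP-D3(BJ)/def2-SVP, 10.9 eV, is larger than the gap from the HOMO of partner B to the LUMO of partner A at B3LYP-D3(BJ)/def2-SVP, 8.0 eV. Partner A has taken up 0.28 e of charge at the transition state.

The energies come last. Barriers are counted from the complex of the two partners; unless something else is named they are given in electronic energy, in the gas phase, at ωB97M-V/def2-TZVP//B3LYP-D3(BJ)/def2-SVP. The electronic distortion energy of partner A at B3LYP-D3(BJ)/def2-SVP in the gas phase, 23.8 kcal/mol, is smaller than that of partner B, 62.0 kcal/mol. The 23.8 kcal/mol of electronic energy to distort partner A, the 62.0 kcal/mol of electronic energy to distort partner B and the electronic interaction energy of -32.8 kcal/mol between them add up to the barrier of 53.0 kcal/mol in electronic energy above the separated molecules at B3LYP-D3(BJ)/def2-SVP in the gas phase. The step as a whole has a reaction energy in electronic energy between the minima at the two ends of the path at ωB97M-V/def2-TZVP//B3LYP-D3(BJ)/def2-SVP in the gas phase that comes to -12.5 kcal/mol. The climb itself comes out as a barrier in electronic energy above the complex of the two partners at ωB97M-V/def2-TZVP//B3LYP-D3(BJ)/def2-SVP in the gas phase that comes to 64.9 kcal/mol. The blind forecast of 38.0 kcal/mol for the barrier in electronic energy above the complex of the two partners at ωB97M-V/def2-TZVP//B3LYP-D3(BJ)/def2-SVP in the gas phase was 26.9 kcal/mol too low.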